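The forecaster could see the drawn structures, the bonds that change, the level, the medium and what was asked. It could see no number of the calculation. The step as drawn is `C=C/[CH:3]=[N+:7](/C)[CH2-:4].C/[CH:2]=[CH:9]\C(F)(F)F>>C=C[C@H:3]1[N:7](C)[CH2:4][C@H:9](C(F)(F)F)[C@@H:2]1C`. As drawn, from left to right, this step is a 1,3-dipolar cycloaddition of an azomethine ylide to an alkene. Partner A is `C=C/[CH:3]=[N+:7](\[CH2-:4])C`, which bears C3, C4 and N7, and partner B is `C/[CH:2]=[CH:9]\C(F)(F)F`, which bears C2 and C9.

In partner A, C3 is doubly bonded to N7 and also bears a vinyl group. N7 carries a methyl group and a formal positive charge, and it stands between the two ends of the ylide. The other end, C4, is a methylene carbon with a formal negative charge. In partner B, C2 carries a methyl group and C9 carries the trifluoromethyl group, and a double bond joins the two. Each end of partner A meets one carbon of partner B: C3-C2 and C4-C9 form, while C3-N7 and C2-C9 drop to a single bond. The product ring holds N7, C3, C2, C9 and C4.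

From these structures the forecaster reasoned that the trifluoromethyl group would pull electron density out of the alkene and make C9 its most electrophilic site, but it was probably mistaken about the site, since that group normally makes the far carbon, here C2, the more electrophilic one. It reasoned that C4 would be the most nucleophilic end of the ylide. C4-C9 was expected to be the shorter forming bond at the transition state. The forecaster thought that C3-C2 should be the longer one because it would join two substituted carbons. The vinyl group on C3 was thought to delocalise charge away from that carbon. The methyl group on C2 was thought to be mildly donating. For the barrier the forecaster expected the electronic match between an electron-rich ylide and an electron-poor alkene to keep the height in check. Conjugation with the vinyl group should stabilise the ylide somewhat and should raise the barrier a little. The methyl group on C2 should dampen the electrophilicity of the alkene slightly. The forecaster reasoned that a reactive dipole of high energy and a strongly exothermic reaction should give an early transition state with both forming bonds still long.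

The calculation takes up these questions one by one. In the calculation the path runs over a saddle point with a single imaginary frequency of 298i cm-1, and the path has a single stage. Energies in this account follow one convention: unless something else is named, barriers are counted from the complex of the two partners and given in electronic energy, in the gas phase, at ωB97M-V/def2-TZVP//B3LYP-D3(BJ)/def2-SVP. Across the whole step the calculation gives a reaction energy of -64.8 kcal/mol at ωB97M-V/def2-TZVP//B3LYP-D3(BJ)/def2-SVP in the gas phase, in electronic energy, between the minima at the two ends of the path. The climb to the saddle point comes out as a 4.7 kcal/mol barrier at ωB97M-V/def2-TZVP//B3LYP-D3(BJ)/def2-SVP in the gas phase, in electronic energy, above the complex of the two partners. The blind forecast of 13.5 kcal/mol for the barrier in electronic energy above the complex of the two partners at ωB97M-V/def2-TZVP//B3LYP-D3(BJ)/def2-SVP in the gas phase was 8.8 kcal/mol too high.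

The geometry of the saddle point is the next question. The computed structure has C3-C2 measuring 2.46 Å at the transition state. The forecast of 2.42 Å for C3-C2 was 0.04 Å too short, which counts as a hit. The same optimised structure has C4-C9 measuring 2.38 Å. The forecast of 2.18 Å for C4-C9 was 0.20 Å too short. Side by side, C3-C2 at the transition state, 2.46 Å, is longer than C4-C9, 2.38 Å. In the product ring the two bonds have C3-C2 measuring 1.54 Å at the product end of the path and C4-C9 measuring 1.55 Å.

The frontier orbitals of the two partners come next: the gap from the HOMO of partner B to the LUMO of partner A at B3LYP-D3(BJ)/def2-SVP, 6.9 eV, is larger than the gap from the HOMO of partner A to the LUMO of partner B at B3LYP-D3(BJ)/def2-SVP, 3.5 eV. The energy spent on reshaping the partners is a further quantity: the electronic distortion energy of partner B at B3LYP-D3(BJ)/def2-SVP in the gas phase, 6.6 kcal/mol, is smaller than that of partner A, 8.0 kcal/mol. Against that cost stands an electronic interaction energy of -20.4 kcal/mol between the two distorted partners at the transition state at B3LYP-D3(BJ)/def2-SVP in the gas phase.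

A last set of numbers concerns how far the bonds have changed at the saddle point, and here charges are IAO charges and bond orders are Wiberg bond orders in the IAO basis, at B3LYP-D3(BJ)/def2-SVP. The forming bonds show C3-C2 with a bond order of 0.26 at the transition state and C4-C9 with a bond order of 0.27. Within the partners the calculation has C3-N7 with a bond order of 1.25, C2-C9 with a bond order of 1.57 and N7-C4 with a bond order of 1.35. C3-C2 makes up 48% of the stretching of the two forming bonds in the imaginary mode, and C4-C9 makes up 52% of the stretching of the two forming bonds in the imaginary mode. C3-C2 stands at 24% of its change in bond order at the transition state, and C4-C9 stands at 25% of its change in bond order. At the transition state, C4-C9 and C3-C2 are about equally far along. The two forming bonds have made 24% of their change in bond order on average at the transition state. The blind forecast that the transition state would be early holds: this is an early transition state.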